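`C[c:9]1[n:11][n:10][cH:3][n:8][n:5]1.C1CC1[CH:6]=[CH2:4]>>C[C@@:9]12[N:11]=[N:10][C@@H:3]([N:8]=[N:5]1)[CH2:4][C@H:6]2C1CC1`

`C[c:9]1[n:11][n:10][cH:3][n:8][n:5]1.CC(=O)N[CH:6]=[CH2:4]>>CC(=O)N[C@@H:6]1[C@:9]2(C)[N:11]=[N:10][C@@H:3]([N:8]=[N:5]2)[CH2:4]1`

Taken from left to right as drawn, each of the two reactions is a Diels-Alder reaction of an azine with an alkene or allene.

Both the cyclopropyl member and the acetamido member start from the same ring on the left-hand side: six atoms, four of them nitrogen and two carbon, with a methyl group on C9 and a hydrogen on C3. Beside this ring stands an alkene, its methylene end C4 double-bonded to C6. The right-hand side of each reaction is one molecule, in which C9 and C3 are linked by three bridges of two atoms each: N5-N8, N11-N10 and C6-C4. The new bonds are C9-C6 and C3-C4. No pair of bonded atoms comes fully apart. C6-C4 drops to a single bond. In the old ring, C9-N5, C9-N11, N8-C3 and N10-C3 drop to single bonds, while N5-N8 and N11-N10 rise to double bonds. The one group that is changed sits on C6. The cyclopropyl member has a cyclopropyl group there, joined through a ring carbon; the acetamido member has an acetamido group, joined through its nitrogen. On both sides of each reaction, that group is attached directly to C6, an atom whose bonds change and one end of the new bond C9-C6.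

Right-hand side less left-hand side, taken between the separate, relaxed molecules of the two sides: that is either member's reaction energy; the level B3LYP-D3(BJ)/def2-SVP and electronic energy are common to the four reaction energies; reactants and products keep their gas-phase structures, and the solvent model is applied to these in a single-point calculation; two reaction energies within 1.0 kcal/mol of each other are too close to call; otherwise the more negative one is named as the lower.

The reaction energies in the gas phase are -22.2 kcal/mol (the cyclopropyl member) and -19.1 kcal/mol (the acetamido member), so that the cyclopropyl member lies 3.1 kcal/mol lower.

Taken in a conductor-like polarizable continuum model of toluene, the reaction energy is -21.7 kcal/mol in the cyclopropyl member's case and -18.2 kcal/mol in the acetamido member's; the two differ by 3.5 kcal/mol, with the cyclopropyl member the lower.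

Run the acetamido member's reaction forwards and the cyclopropyl member's backwards, on paper: the energy of that exchange is the acetamido member's reaction energy less the cyclopropyl member's.

On going from the gas phase to the conductor-like model of toluene the reaction energy of the cyclopropyl member shifts by +0.5 kcal/mol, the one of the acetamido member by +0.9 kcal/mol; with its sign, the difference is +3.1 kcal/mol before and +3.5 kcal/mol after the change, 0.4 kcal/mol apart.

From 277 reactions of this class 319 pairs were formed and counted: one reaction energy shifts by 0.9 kcal/mol and a pair's difference by 0.4 kcal/mol (median sizes); in eight pairs out of ten the difference changes by 0.7 kcal/mol at most; a lower member can be named in the gas phase in 233 pairs: in the conductor-like model of toluene the same member is lower in 217, the other in none, and the call is too close in 16; this pair is one of the pairs counted for the class.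

Looking ahead to the next pair of this class, the difference in the gas phase is kept as the estimate in the conductor-like model of toluene, with 0.7 kcal/mol either way covering eight cases out of ten; in 217 of the 233 ranked pairs the lower member stays the same; a difference changes by 0.4 kcal/mol in the median, a reaction energy on its own shifts by 0.9 kcal/mol: at least twice as much; the accuracy of the continuum model is not what these counts test.

For this pair the rule is off by 0.4 kcal/mol, a miss within the 0.7 kcal/mol that covers eight pairs in ten; and the cyclopropyl member keeps the lower reaction energy from the gas phase to the conductor-like model of toluene.

How often such an estimate holds was counted on some computed cases of the class; for further cases it may hold less often.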